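Question: trace the step drawn below from the reactant end of its path to the product end, and state how high its barrier is and where its transition state lies.

The reactant, `Fc1ccc([C:6]#[N+:7][N-:3][C:9](C(F)(F)F)=[CH2:4])cc1`, has a fluorophenyl ring on C6 and a trifluoromethyl group on C9. Next to these two carbons sit the charged nitrogens: N7 carries the formal positive charge and is triply bonded to C6, while N3 carries the formal negative charge and is singly bonded to N7 and to C9. C9 is doubly bonded to C4, a methylene end with two hydrogens. Read along the chain, the atoms run C6, N7, N3, C9, C4, so C6 and C4 stand at the two ends of a chain of five atoms.

The product is `Fc1ccc([C:6]2=[N:7][N:3]=[C:9](C(F)(F)F)[CH2:4]2)cc1`. It holds a five-membered ring and bears no formal charges. C6 and C4 are joined in it, and C6-C4 is the new bond. C6-N7 drops to a double bond, C9-C4 drops to a single bond, and N3-C9 rises to a double bond. The fluorophenyl ring stays on C6 and the trifluoromethyl group stays on C9, and C4 keeps its two hydrogens.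

The step drawn here, read from left to right, is a 1,5-electrocyclisation of an N-vinyl nitrile imine.

For the bonds, bond orders are Wiberg bond orders in the IAO basis. For the path itself, here the level is B3LYP-D3(BJ)/def2-SVP in the gas phase, energies are told in electronic energy and a barrier is measured from the minimum at the reactant end of the path, save where something else is named.

The pair of atoms to watch along the path is C6 and C4, the two chain ends of the drawing: once 3% of the stretch of the path in which the bonds change lies behind, the electronic energy at B3LYP-D3(BJ)/def2-SVP in the gas phase has come to 13.6 kcal/mol above the minimum at the reactant end of the path; C6-C4 measures 2.70 Å (bond order 0.13).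

Where does the transition state lie? The transition state is reached at 34% of the stretch of the path in which the bonds change.

How high is the barrier to that point? The calculation gives a barrier of 18.5 kcal/mol at B3LYP-D3(BJ)/def2-SVP in the gas phase, in electronic energy, above the minimum at the reactant end of the path. Beside it stands a barrier of 14.8 kcal/mol at ωB97M-V/def2-TZVP//B3LYP-D3(BJ)/def2-SVP in the gas phase, in electronic energy, above the minimum at the reactant end of the path.

C6 and C4 are again the atoms to look at in the transition state: once 34% of the stretch of the path in which the bonds change lies behind, the electronic energy at B3LYP-D3(BJ)/def2-SVP in the gas phase has come to 18.5 kcal/mol above the minimum at the reactant end of the path; C6-C4 measures 2.37 Å (bond order 0.34).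

From the point at 34% of that stretch the energy has 55.7 kcal/mol yet to fall to the minimum at the product end of the path. The step as drawn has a reaction energy of -37.2 kcal/mol at B3LYP-D3(BJ)/def2-SVP in the gas phase, in electronic energy, between the minima at the two ends of the path.

Is the transition state early or late, judged by the forming bond C6-C4? At the transition state the forming bond stands at 29% of its change in bond order; under 40% counts as early and over 60% as late, so it is early; the per cent of the stretch measures something else, the place on the way. The path runs in one stage. B3LYP-D3(BJ)/def2-SVP puts this step's reaction energy too high: on the same geometries ωB97M-V/def2-TZVP gives -48.1 kcal/mol.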